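`C1[C@H]2N[C@H]2[C@H:1]1[OH:6]`

On C1 of the reactant sit a hydroxyl group, made up of O6 and H6, and a single hydrogen, H1, while the two carbon neighbours of C1 are a ring methylene and a ring methine carbon; the reaction as drawn is `C1[C@H]2N[C@H]2[C@H:1]1[OH:6]>>[H][H].C1[C@H]2N[C@H]2[C:1]1=[O:6]`. A hydrogen-hydrogen bond forms, a carbon-hydrogen bond breaks, a hydrogen-oxygen bond breaks and a carbon-oxygen single bond becomes a double bond: this pattern the step shares with the other members of its class, steps that start from one molecule, all from two public data sets, all recomputed alike. Membership goes by the changing bonds and by which of them share an atom, not by what else the molecule bears; the largest member has 9 non-hydrogen atoms. The reactant is a secondary alcohol in which C1 belongs to a four-membered carbocycle. The methine neighbour of C1 and the next carbon of that carbocycle are shared with a three-membered ring, closed by a nitrogen atom that bears one hydrogen. The methylene carbon on the other side of C1 joins the second shared carbon and completes the carbocycle. The two hydrogens that meet, H1 and H6, stand on adjacent atoms, C1 and O6. C1-H1 breaks, O6-H6 breaks, H6-H1 forms and O6-C1 rises to a double bond. At the saddle point the reacting atoms C1, O6, H6 and H1 form a ring of four atoms. The products are dihydrogen, made of H6 and H1, and a ketone in which C1 bears the doubly bonded O6 and no hydrogen. On geometries from B3LYP-D3(BJ)/def2-SVP throughout: electronic energies in the gas phase, with barriers from the minimum at the reactant end of the path. The barrier of this step: 91.2 kcal/mol at M06-2X/def2-TZVP; 89.1 kcal/mol at ωB97M-V/def2-TZVP; the move, -2.1 kcal/mol. The 106 steps of its class computed alike show -1.8 kcal/mol in the median for that change, eight of ten between -2.7 kcal/mol and -1.4 kcal/mol: this step lies inside that span. For a next step of this class computed alike, add the class's median to its barrier at M06-2X/def2-TZVP and allow 0.9 kcal/mol either way for the barrier at ωB97M-V/def2-TZVP: in the class itself that held for eight of ten or more of the steps. Left as it stands, this step's 91.2 kcal/mol at M06-2X/def2-TZVP lies 2.1 kcal/mol from its barrier at ωB97M-V/def2-TZVP; the class's median added gives a sum of 89.4 kcal/mol, 0.3 kcal/mol away: within the allowance. This step belongs to the 106 steps counted.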